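A: The forecaster's first thought on seeing `[H]/[N:6]=[N+:3](/C(N)=[C-:8]/C)[CH2:9]C` and `[H]/[N:6]=[N:3]/C(N)=[C:8](/C)[CH2:9]C` was of an ethyl group changing places. C9 is bonded to N3, which carries the formal positive charge. C8 carries the formal negative charge, and the amino-bearing carbon stands between N3 and C8. In the product both formal charges are gone.

B: So C9-N3 breaks and C9-C8 forms. How did the reasoning go from there?

A: The forecaster reasoned that cancelling the two charges should release a great deal of energy. It reasoned that C9 would have to bridge N3 and C8 across the carbon between them, and it expected both partial bonds to be bent there. The forecaster pictured an ethyl fragment partly detached and kept between nitrogen and carbon.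

B: And the distances?

A: With so stable a product, the forecaster expected bond making to have come less far than bond breaking. The new carbon-carbon contact should therefore still be long, and the forecaster thought that the carbon-nitrogen bond would be appreciably stretched from its resting length.

B: What about the height of the climb?

A: The forecaster thought that the amino group would help to spread charge and soften the barrier. It weighed the cost of the bridged shift against the driving force, and it expected a moderate barrier. On the look of the saddle point, the forecaster concluded that it would be central.

B: Then to the optimised geometry. Where does C9 stand?

A: On the side of the new bond, the saddle point has C9-C8 measuring 2.36 Å at the transition state, against C9-C8 measuring 1.51 Å at the product end of the path. The blind forecast of 2.30 Å for C9-C8 at the transition state is 0.06 Å shorter than the calculated value and counts as a hit.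

B: And the bond to nitrogen?

A: It begins with C9-N3 measuring 1.48 Å at the reactant end of the path, and the calculation finds C9-N3 measuring 2.04 Å at the transition state. For this distance, the forecast of 2.00 Å for C9-N3 is 0.04 Å shorter than the calculated value and counts as a hit.

B: Is that structure a true saddle point?

A: It has a single imaginary frequency of 448i cm-1, and the path runs in one stage.

B: How far have the two bonds come by bond order?

A: A word on the measure: the bond orders are of Wiberg's kind, in the IAO basis and the charges are IAO charges, at B3LYP-D3(BJ)/def2-SVP. By that count C9-C8 stands at 36% of its change in bond order at the transition state, and C9-N3 stands at 57% of its change in bond order. Over both, the two forming and breaking bonds have made 46% of their change in bond order on average.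

B: Which says what about the place of the saddle point?

A: The blind forecast that the transition state would be central holds: the saddle point is central.

B: The atoms that are drawn with charges: what do they carry?

A: C8 goes from -0.31 e on C8 at the reactant end of the path to -0.21 e on C8 at the transition state. N3 goes from 0.15 e on N3 at the reactant end of the path to 0.01 e on N3 at the transition state.

B: Now the energies. On what footing?

A: Here energies are given in electronic energy at ωB97M-V/def2-TZVP//B3LYP-D3(BJ)/def2-SVP in the gas phase, unless something else is named, and a barrier is counted from the minimum at the reactant end of the path. From end to end the step has a reaction energy in electronic energy between the minima at the two ends of the path at ωB97M-V/def2-TZVP//B3LYP-D3(BJ)/def2-SVP in the gas phase that comes to -66.0 kcal/mol.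

B: And how high is the climb?

A: The computed path shows a 39.0 kcal/mol barrier in electronic energy above the minimum at the reactant end of the path at ωB97M-V/def2-TZVP//B3LYP-D3(BJ)/def2-SVP in the gas phase.

B: Set against the number named beforehand?

A: The blind forecast of 22.0 kcal/mol for the barrier in electronic energy above the minimum at the reactant end of the path at ωB97M-V/def2-TZVP//B3LYP-D3(BJ)/def2-SVP in the gas phase lies 17.0 kcal/mol under the calculated value.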